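Two bonds have to be made in `O=C(c1ccc([C:6]#[N+:8][S-:1])cc1)C(F)(F)F.Cl[C:3]#[CH:4]>>O=C(c1ccc(-[c:6]2[n:8][s:1][c:3](Cl)[cH:4]2)cc1)C(F)(F)F`: C6-C4 and S1-C3. None is drawn as breaking. C6-N8 is drawn triple on the left and as a ring bond on the right, and so is C4-C3.

Reading the left side atom by atom: C6, N8 and S1 form a chain, with the formal positive charge on N8 and the formal negative charge on S1. C6 carries a benzene ring, and the para position of that ring holds a ketone with a trifluoromethyl group. On the alkyne, C3 carries the chlorine and C4 the hydrogen. As drawn, S1 ends up bonded to the chlorine-bearing carbon and C6 to the hydrogen-bearing one. The product has a five-membered ring of one sulfur, one nitrogen and three carbons.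

The step drawn here, read from left to right, is a 1,3-dipolar cycloaddition of a nitrile sulfide to an alkyne.

The saddle point and the minima on both sides were optimised at B3LYP-D3(BJ)/def2-SVP, and every other level below is a single point on those geometries. What is open? How high is the barrier at the level of the optimisation, what is the energy of the whole step, and how far from that barrier does each other level land? For each level I note three things: barrier, reaction energy, shift. One functional after another, one basis set after another.

Unless something else is named, an energy here is an electronic energy at B3LYP-D3(BJ)/def2-SVP in the gas phase, and a barrier is counted from the separated molecules. For the optimisation level itself, the calculation has a barrier in electronic energy above the separated molecules at B3LYP-D3(BJ)/def2-SVP in the gas phase that comes to 8.5 kcal/mol. The whole step comes out with a reaction energy of -85.2 kcal/mol in electronic energy between the separate, relaxed molecules of the two sides at B3LYP-D3(BJ)/def2-SVP in the gas phase.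

Now keep the functional and swap the basis set. What does the saddle point give then? The answer is a barrier in electronic energy above the separated molecules at B3LYP-D3(BJ)/def2-TZVP//B3LYP-D3(BJ)/def2-SVP in the gas phase that comes to 10.4 kcal/mol. Beside it stands a reaction energy of -83.0 kcal/mol in electronic energy between the separate, relaxed molecules of the two sides at B3LYP-D3(BJ)/def2-TZVP//B3LYP-D3(BJ)/def2-SVP in the gas phase. Set against B3LYP-D3(BJ)/def2-SVP, B3LYP-D3(BJ)/def2-TZVP//B3LYP-D3(BJ)/def2-SVP raises the barrier, counted from the separated molecules, by 1.9 kcal/mol, both in electronic energy in the gas phase.

Next comes another functional, in two basis sets. The first of them brings a barrier in electronic energy above the separated molecules at M06-2X/6-31G(d)//B3LYP-D3(BJ)/def2-SVP in the gas phase that comes to 12.3 kcal/mol. For the whole step there is a reaction energy of -88.6 kcal/mol in electronic energy between the separate, relaxed molecules of the two sides at M06-2X/6-31G(d)//B3LYP-D3(BJ)/def2-SVP in the gas phase. Set against B3LYP-D3(BJ)/def2-SVP, M06-2X/6-31G(d)//B3LYP-D3(BJ)/def2-SVP raises the barrier, counted from the separated molecules, by 3.8 kcal/mol, both in electronic energy in the gas phase.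

And with the second basis set? The saddle point now comes to a barrier in electronic energy above the separated molecules at M06-2X/def2-TZVP//B3LYP-D3(BJ)/def2-SVP in the gas phase that comes to 14.0 kcal/mol. The step as a whole has a reaction energy of -85.3 kcal/mol in electronic energy between the separate, relaxed molecules of the two sides at M06-2X/def2-TZVP//B3LYP-D3(BJ)/def2-SVP in the gas phase. Set against B3LYP-D3(BJ)/def2-SVP, M06-2X/def2-TZVP//B3LYP-D3(BJ)/def2-SVP raises the barrier, counted from the separated molecules, by 5.5 kcal/mol, both in electronic energy in the gas phase.

One functional is left, in one basis set. Its entry for the saddle point is a barrier in electronic energy above the separated molecules at ωB97X-D/6-311+G(d,p)//B3LYP-D3(BJ)/def2-SVP in the gas phase that comes to 13.5 kcal/mol. Its entry for the whole step is a reaction energy of -88.9 kcal/mol in electronic energy between the separate, relaxed molecules of the two sides at ωB97X-D/6-311+G(d,p)//B3LYP-D3(BJ)/def2-SVP in the gas phase. Set against B3LYP-D3(BJ)/def2-SVP, ωB97X-D/6-311+G(d,p)//B3LYP-D3(BJ)/def2-SVP raises the barrier, counted from the separated molecules, by 5.0 kcal/mol, both in electronic energy in the gas phase.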